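Nothing here is taken on trust, so begin with what the drawing itself can vouch for. The step as drawn is `CCO[C:2]1=[N:5][C@H:6](C)[CH2:3]1>>CCO[C:2](/[N:5]=[CH:6]/C)=[CH2:3]`.

The reactant is a four-membered ring with one nitrogen in it. An ethoxy group sits on C2, and C2 also carries the double bond to N5. Next to N5 stands C6, which bears a methyl group and one hydrogen. C3 is a plain methylene, joined to C2 on one side and to C6 on the other. On the right of the arrow, C2 still holds the ethoxy group and N5, and C6 still holds its methyl group, but the ring is gone.

The step drawn here, read from left to right, is a four-electron ring opening of a 1-azetine.

What has to change between the two drawings? Go through them atom by atom. C3-C6 breaks, and no new connection between atoms appears, so the ring becomes an open chain. C3-C2 rises to a double bond. N5-C6 rises to a double bond. C2-N5 drops to a single bond. The drawing lists these changes and stops there; it gives no path, no height and no position for the saddle point.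

Does the path pause at an intermediate between its two ends? The path runs in one stage.

The bond to interrogate is C3-C6, the one connection that is lost outright. Any number needs its terms stated before it can be believed. What follows is electronic energy at B3LYP-D3(BJ)/def2-SVP in the gas phase wherever nothing else is named, with each barrier counted from the minimum at the reactant end of the path. The bond orders are of Wiberg's kind, in the IAO basis and the charges are IAO charges.

How long is C3-C6 on the climb? 5% into the stretch of the path in which the bonds change, the electronic energy at B3LYP-D3(BJ)/def2-SVP in the gas phase stands at 16.1 kcal/mol above the minimum at the reactant end of the path; C3-C6 is 1.78 Å long (bond order 0.91).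

Now the saddle point, which a sceptic wants located and not assumed. Where does the transition state lie? The transition state lies at 41% of the stretch of the path in which the bonds change.

Does that position lean towards either end? Judged by how far the bond changes have come, the transition state is central.

And where along the way does C3-C6 reach the middle of its change? C3-C6 reaches half of its change at 42% of the stretch of the path in which the bonds change.

How high is the barrier? The calculation gives a 33.7 kcal/mol barrier in electronic energy above the minimum at the reactant end of the path at B3LYP-D3(BJ)/def2-SVP in the gas phase, set beside a 37.3 kcal/mol barrier in electronic energy above the minimum at the reactant end of the path at ωB97M-V/def2-TZVP//B3LYP-D3(BJ)/def2-SVP in the gas phase.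

What is left of C3-C6 at the top? 41% into the stretch of the path in which the bonds change, the electronic energy at B3LYP-D3(BJ)/def2-SVP in the gas phase stands at 33.7 kcal/mol above the minimum at the reactant end of the path; C3-C6 is 2.17 Å long (bond order 0.55).

The point at 41% of that stretch is not the path's end: its energy stands 31.5 kcal/mol above the minimum at the product end of the path. The step as a whole carries a reaction energy in electronic energy between the minima at the two ends of the path at B3LYP-D3(BJ)/def2-SVP in the gas phase that comes to 2.2 kcal/mol.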